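`C[N:2]=[O:6].N[CH:8]=[O:3]`

Start with the two partners as drawn. The nitroso compound `C[N:2]=[O:6]` is the same in both reactions: a methyl group on N2, which is double-bonded to O6. The other partner is a formyl unit, C8 double-bonded to O3, and C8 carries either an amino group, as in `N[CH:8]=[O:3]`, or a hydroxy group, as in `O[CH:8]=[O:3]`. The varied group sits directly on an atom that takes on a new bond. The products `C[N:2]1[O:6][CH:8](N)[O:3]1` and `C[N:2]1[O:6][CH:8](O)[O:3]1` each hold a ring of four atoms. To get there N2-O3 forms and O6-C8 forms, while N2-O6 drops to a single bond and C8-O3 drops to a single bond.

What does the swap on C8 do to the barrier? How do the two new bonds look at the top of the climb in each case? Where does each step end?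

For the energies, the level is ωB97M-V/def2-TZVP//B3LYP-D3(BJ)/def2-SVP in the gas phase and the energies are given in electronic energy, unless something else is named; a barrier is counted from the complex of the two partners. In the calculation, going from the amino member to the hydroxy member raises the barrier in electronic energy above the complex of the two partners at ωB97M-V/def2-TZVP//B3LYP-D3(BJ)/def2-SVP in the gas phase by 3.6 kcal/mol, from 55.5 kcal/mol to 59.1 kcal/mol.

The group stands on C8. The bond to ask about at this point is O6-C8, and the optimised structures tell that O6-C8 at the transition state of the hydroxy member, 1.73 Å, is shorter than that bond at the transition state of the amino member, 1.82 Å. Across the ring of four reacting atoms, N2-O3 at the transition state of the hydroxy member, 1.85 Å, is longer than that bond at the transition state of the amino member, 1.74 Å.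

How far have the bonds come? Here by bond order is meant the Wiberg bond order in the IAO basis, at B3LYP-D3(BJ)/def2-SVP. By that measure the mean share of their change in bond order that the two forming bonds have made at the transition state of the amino member, 57%, and that at the transition state of the hydroxy member, 56%, are about the same, and the transition state is central in both members. Within the amino case, N2-O3 is further along than O6-C8 at the transition state of the amino member. As for how evenly the bonds change, the synchronicity at the transition state of the amino member, 0.85, is smaller than that at the transition state of the hydroxy member, 0.97.

At the far end of the path, the reaction energy in electronic energy between the minima at the two ends of the path at ωB97M-V/def2-TZVP//B3LYP-D3(BJ)/def2-SVP in the gas phase for the amino member, 33.4 kcal/mol, is higher than that for the hydroxy member, 30.7 kcal/mol.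

Does the O6-C8 length at the transition state go along with the barrier here? In this pair the lower barrier in electronic energy above the complex of the two partners at ωB97M-V/def2-TZVP//B3LYP-D3(BJ)/def2-SVP in the gas phase goes with the longer O6-C8 distance at the transition state.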